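At the reactant end of the path stands the left-hand structure of `C[C:7]#[N+:9][C-:2](CC#N)[CH:3]=[C:10](C)[CH3:4]>>C/[CH:7]=[N:9]/[C:2](CC#N)=[CH:3]\[C:10](C)=[CH2:4]`. In that structure, C2 bears the formal negative charge and N9 the formal positive charge. N9 is triple-bonded to C7, and C7 carries a methyl group. Besides N9, C2 holds a cyanomethyl group and the vinyl carbon C3, which is double-bonded to C10. C10 bears two methyl groups: one is unlabelled, and the other has C4 as its carbon, with H4 among its hydrogens. The step drawn here, read from left to right, is a [1,6] shift of hydrogen from a methyl group, cis to the dipole on the far carbon of the vinyl group, to the nitrile carbon of a C-vinyl nitrile ylide, giving a 2-azatriene.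

The right-hand structure carries no formal charges. There, C7 holds the former H4 and its methyl group and is double-bonded to N9. N9 is singly bonded to C2, C2 is double-bonded to C3, C3 is singly bonded to C10, and C10 is double-bonded to the methylene end C4. Two bonds are drawn as changing outright: H4-C7 forms and H4-C4 breaks. The drawing also asks for a reshuffling along the carbon chain: C4-C10 rises to a double bond, C3-C2 rises to a double bond, and C10-C3 drops to a single bond.

Following these changes takes two conventions. By bond order is meant the Wiberg bond order in the IAO basis, by charge the IAO charge. Unless something else is named, barriers are counted from the minimum at the reactant end of the path and given in electronic energy, in the gas phase, at B3LYP-D3(BJ)/def2-SVP.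

Attention goes to H4 and its distances to C4 and C7. Once 4% of the stretch of the path in which the bonds change lies behind, the electronic energy at B3LYP-D3(BJ)/def2-SVP in the gas phase has come to 4.2 kcal/mol above the minimum at the reactant end of the path; H4-C7 measures 2.08 Å (bond order 0.06), H4-C4 measures 1.12 Å (0.89). Where on the path does the transition state lie? The transition state lies at 59% of the stretch of the path in which the bonds change. How high does it stand? The calculation gives a barrier of 10.6 kcal/mol at B3LYP-D3(BJ)/def2-SVP in the gas phase, in electronic energy, above the minimum at the reactant end of the path. Beside it stands a barrier of 13.7 kcal/mol at ωB97M-V/def2-TZVP//B3LYP-D3(BJ)/def2-SVP in the gas phase, in electronic energy, above the minimum at the reactant end of the path. How far have the two bonds at H4 changed at this saddle point? At the transition state the two forming and breaking bonds stand, on average, at 43% of their change in bond order; under 40% counts as early and over 60% as late, so it is central; the per cent of the stretch measures something else, the place on the way. The path has a single stage.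

The bonds to read once more are H4-C7 and H4-C4. Once 98% of the stretch of the path in which the bonds change lies behind, the electronic energy at B3LYP-D3(BJ)/def2-SVP in the gas phase has come to 4.7 kcal/mol below the minimum at the reactant end of the path; H4-C7 measures 1.10 Å (bond order 0.87), H4-C4 measures 2.00 Å (0.05). At 98% of that stretch the path is not yet at its end: the energy there lies 14.7 kcal/mol above the minimum at the product end of the path. The step carries a -19.4 kcal/mol reaction energy at B3LYP-D3(BJ)/def2-SVP in the gas phase, in electronic energy, between the minima at the two ends of the path.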